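`O=[C:8]1[C@@H:3]2[C:1](C(F)(F)F)=[CH:4][C@H:5]([O:10]1)[C:7](C(F)(F)F)=[CH:6]2>>O=[C:8]=[O:10].FC(F)(F)[c:1]1[cH:3][cH:6][c:7](C(F)(F)F)[cH:5][cH:4]1`

`CO[C:7]1=[CH:6][C@@H:3]2[C:8](=O)[O:10][C@H:5]1[CH:4]=[C:1]2C(F)(F)F>>O=[C:8]=[O:10].CO[c:7]1[cH:5][cH:4][c:1](C(F)(F)F)[cH:3][cH:6]1`

Each of the two reactions drawn here, read from left to right, is a retro-Diels-Alder loss of carbon dioxide from the bicyclic adduct of a 2-pyrone and an alkyne.

A single group separates the two structures: C7 carries a trifluoromethyl group in the trifluoromethyl member and a methoxy group, bound through its oxygen atom, in the methoxy member. Every other atom is common to both reactions, including a second trifluoromethyl group on C1. Each reactant is a bicyclic lactone whose six-membered carbocycle holds two carbon-carbon double bonds. The bridgeheads are C3 and C5, and three two-atom bridges span them: C1 and C4, joined by a double bond; C6 and C7, joined by a double bond; and the ester unit of the carbonyl carbon C8 and the ring oxygen O10. C3 is bonded to C8, and C5 is bonded to O10. Two bonds break, C3-C8 and C5-O10, and no new connection between atoms forms. The varied group stands on C7, next to C5, an atom that loses a bond; C7 itself keeps all its neighbours. The products are carbon dioxide, made up of C8, O10 and the carbonyl oxygen, and a benzene ring whose atoms run C1, C3, C6, C7, C5, C4. In the trifluoromethyl member this ring carries a trifluoromethyl group on both C1 and C7; in the methoxy member it carries a trifluoromethyl group on C1 and a methoxy group on C7. In both products the two substituents stand para to each other.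

Each structure is optimised at B3LYP-D3(BJ)/def2-SVP, and the harmonic frequencies are computed on it at the same level; two barriers that lie 1.0 kcal/mol or less apart count as too close to call; the zero of both barriers is the reactant at its lowest located minimum; the numbers compared are barriers at B3LYP-D3(BJ)/def2-SVP in the gas phase; the free energies are for 298.15 K, each molecule taken as an ideal gas at 1 atm.

In electronic energy, the trifluoromethyl member has a barrier of 16.1 kcal/mol and the methoxy member one of 17.6 kcal/mol; between the two lies a gap of 1.5 kcal/mol, the trifluoromethyl member being the lower.

The barriers in free energy are 13.8 kcal/mol for the trifluoromethyl member and 15.4 kcal/mol for the methoxy member: the two lie 1.6 kcal/mol apart, and the trifluoromethyl member has the lower barrier.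

From electronic energy to free energy the trifluoromethyl member's barrier moves by -2.3 kcal/mol and the methoxy member's by -2.2 kcal/mol; the methoxy member's barrier less the trifluoromethyl member's makes a gap of +1.5 kcal/mol before the change and of +1.6 kcal/mol after, a move of 0.1 kcal/mol.

Over 329 counted pairs, made of 247 reactions of this class, the same change of the kind of energy moves a barrier by 1.9 kcal/mol in the median and a pair's gap by 0.2 kcal/mol, sizes without sign; eight of ten gaps move by 0.4 kcal/mol or less; 129 of the pairs have a gap that is called in electronic energy: in free energy the order is kept in 103 of these, turned round in none and too close to call in 26; the class's count takes in this pair too.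

As for a further pair of this class, carry the gap over from electronic energy to free energy unchanged and allow 0.4 kcal/mol, which covers eight cases of ten; a barrier by itself moves by 1.9 kcal/mol in the median, at least twice as far as a gap (0.2 kcal/mol); these numbers leave aside how near the harmonic treatment comes to the truth.

Here the gap moves by 0.1 kcal/mol, which is within the allowance of 0.4 kcal/mol; the pair's order holds: the trifluoromethyl member has the lower barrier in electronic energy and in free energy.

How often such an estimate holds was counted on some computed cases of the class; for further cases it may hold less often.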